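The bonds at issue stand in this drawing: `C[C:4]([CH:6]=[CH2:7])=[CH2:5].O=[N+]([O-])/[CH:3]=[CH:2]/C(F)(F)F>>C[C:4]1=[CH:6][CH2:7][C@H:3]([N+](=O)[O-])[C@@H:2](C(F)(F)F)[CH2:5]1`. C7-C3 forms and C5-C2 forms. C7-C6, C4-C5 and C3-C2 each drop to a single bond, and C6-C4 rises to a double bond. C4, C6, C7, C3, C2 and C5 end up joined, so a ring of six carbons closes, with the nitro group on C3 and the trifluoromethyl group on C2. The step drawn here, read from left to right, is a Diels-Alder reaction. The transition state has a ring of six reacting atoms and is exo.

How high does that saddle point stand? A sceptic asks at once what the word barrier is to mean: which kind of energy, and counted from where? The convention comes here: the level is ωB97M-V/def2-TZVP//B3LYP-D3(BJ)/def2-SVP in the gas phase, the energies are given in electronic energy and a barrier is counted from the separated molecules, unless something else is named. On that footing the calculation finds an 11.3 kcal/mol barrier at ωB97M-V/def2-TZVP//B3LYP-D3(BJ)/def2-SVP in the gas phase, in electronic energy, above the separated molecules.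

What happens once the vibrations enter? With their zero-point part there is a 12.9 kcal/mol barrier at ωB97M-V/def2-TZVP//B3LYP-D3(BJ)/def2-SVP in the gas phase, in electronic energy with zero-point energy, above the separated molecules. The enthalpy of activation is the enthalpy difference between the transition state and the starting point, which takes in the thermal energy of the molecules. The enthalpy count yields a 12.2 kcal/mol barrier at ωB97M-V/def2-TZVP//B3LYP-D3(BJ)/def2-SVP in the gas phase, in enthalpy, above the separated molecules.

And in free energy? The harmonic treatment yields a 26.7 kcal/mol barrier at ωB97M-V/def2-TZVP//B3LYP-D3(BJ)/def2-SVP in the gas phase, in free energy (harmonic, 1 atm), above the separated molecules. Does the handling of the low modes count for anything? The Grimme treatment brings a 27.1 kcal/mol barrier at ωB97M-V/def2-TZVP//B3LYP-D3(BJ)/def2-SVP in the gas phase, in free energy (low modes after Grimme, 1 atm), above the separated molecules. The standard state has to be named too. Under the other standard state, the harmonic treatment brings a 24.8 kcal/mol barrier at ωB97M-V/def2-TZVP//B3LYP-D3(BJ)/def2-SVP in the gas phase, in free energy (harmonic, 1 M), above the separated molecules. The Grimme treatment there brings a 25.2 kcal/mol barrier at ωB97M-V/def2-TZVP//B3LYP-D3(BJ)/def2-SVP in the gas phase, in free energy (low modes after Grimme, 1 M), above the separated molecules.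

All of these count from the separated molecules. Is that the only place to start? The two partners also form a complex, and from that minimum the count is a 14.1 kcal/mol barrier at ωB97M-V/def2-TZVP//B3LYP-D3(BJ)/def2-SVP in the gas phase, in electronic energy, above the complex of the two partners. How far apart do the two zeros lie at the level of the geometries? Counted from the complex of the two partners the barrier in electronic energy at B3LYP-D3(BJ)/def2-SVP in the gas phase is 5.7 kcal/mol higher than counted from the separated molecules. One caution: in a basis of this size each partner borrows the other's basis functions once the two are close, which lowers the complex and the transition state by a few kcal/mol against the separated molecules (basis-set superposition).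

The path ends at the ring `CC1=CC[C@H]([N+](=O)[O-])[C@@H](C(F)(F)F)C1`. The step has a reaction energy of -50.5 kcal/mol at ωB97M-V/def2-TZVP//B3LYP-D3(BJ)/def2-SVP in the gas phase, in electronic energy, between the minima at the two ends of the path. The geometry level has a reaction energy of -47.4 kcal/mol at B3LYP-D3(BJ)/def2-SVP in the gas phase, in electronic energy, between the minima at the two ends of the path.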